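`C[C@:6]12C[C@@H](Oc3ccccc3)[C@H:1]([CH:3]=[N:8]1)[N:4]=[N:5]2>>C[C:6]1=[N:8][CH:3]=[CH:1][C@H](Oc2ccccc2)C1.[N:4]#[N:5]`

`C[C@@:6]12CC[C@@H:1]([CH:3]=[N:8]1)[N:4]=[N:5]2>>C[C:6]1=[N:8][CH:3]=[CH:1]CC1.[N:4]#[N:5]`

The two reactions shown share their class: either one, taken from left to right as drawn, is a retro-Diels-Alder loss of dinitrogen from the bridged adduct of an azine and an alkene or allene.

One substituent separates the two structures: the phenoxy member has a phenoxy group on a carbon of the all-carbon bridge, and the hydrogen member has a hydrogen atom at that position. On the left-hand side of each reaction stands a single bridged bicycle. Its bridgeheads are C6, which carries a methyl group, and C1, and three bridges of two atoms each join them: N5 and N4, doubly bonded to each other; N8 and C3, also doubly bonded to each other; and the two carbons of the all-carbon bridge. On the right-hand side stand two molecules. One is dinitrogen, made up of N4 and N5. The other is a six-membered ring with a methyl group on its carbon-nitrogen double bond.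

In both members, C6-N5 breaks and N4-C1 breaks. C6-N8 rises to a double bond, C1-C3 rises to a double bond, and N5-N4 rises to a triple bond; C3-N8 drops to a single bond.

On the left-hand side of the phenoxy member, the oxygen of the phenoxy group is bonded to the bridge carbon next to C1, and a methylene group links that carbon to C6. On the right-hand side, the group stands on the same carbon, next to C1 of the new C1-C3 double bond, and the same methylene group links that carbon to C6.

The four numbers rest on the structures optimised in the gas phase; a difference of 1.0 kcal/mol or less is too close to call; above that, the lower reaction energy is the more negative or less positive one; right-hand side less left-hand side, taken between the separate, relaxed molecules of the two sides: that is either member's reaction energy; the four reaction energies are electronic energies, computed at B3LYP-D3(BJ)/def2-SVP.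

The reaction energies in the gas phase are -33.3 kcal/mol (the phenoxy member) and -31.6 kcal/mol (the hydrogen member): the phenoxy member is lower in reaction energy by 1.7 kcal/mol.

The phenoxy member's reaction energy in a conductor-like polarizable continuum model of toluene amounts to -32.1 kcal/mol, the hydrogen member's to -30.1 kcal/mol, so that the phenoxy member lies 2.0 kcal/mol lower.

The difference, the hydrogen member's reaction energy less the phenoxy member's, is what a formal exchange would cost or give: the hydrogen member's reaction forwards together with the phenoxy member's backwards.

From the gas phase to the conductor-like model of toluene, +1.2 kcal/mol is the shift of the phenoxy member's reaction energy and +1.5 kcal/mol that of the hydrogen member's; that takes the difference from +1.7 kcal/mol to +2.0 kcal/mol: a change of 0.3 kcal/mol.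

For 416 counted pairs from 385 reactions of the class, a pair's difference changes by a median of 0.2 kcal/mol, against 1.3 kcal/mol for a reaction energy alone, both as sizes; in eight pairs out of ten the change is 0.4 kcal/mol or less; a lower member can be named in the gas phase in 191 pairs: in the conductor-like model of toluene the same member is lower in 179, the other in none, and the call is too close in 12; this pair is one of the pairs counted for the class.

In the case of one more pair from this class, the difference in the gas phase serves as the estimate in the conductor-like model of toluene, to within 0.4 kcal/mol eight times out of ten; of the 191 ranked pairs the ranking survives in 179; single reaction energies are shifted at least twice as much, 1.3 kcal/mol against 0.2 kcal/mol in the median; the counts compare one setting with the other and give no verdict on the continuum model.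

The rule, applied to this pair, misses by 0.3 kcal/mol, within the 0.4 kcal/mol allowed; in the gas phase as in the conductor-like model of toluene, the lower reaction energy belongs to the phenoxy member.

How often such an estimate holds was counted on some computed cases of the class; for further cases it may hold less often.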